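The step is drawn as `O(c1c(C)cccc1)[C@H:7](CC1CNC1)[c:4]1ccc2ccccc2c1.c1cc2c(cc1)C([N:9](C2=O)[O:5])=O>>c1[c:4]([C:7](Oc2ccccc2C)CC2CNC2)ccc2ccccc12.C1([N:9](C(c2ccccc12)=O)[OH:5])=O`. The drawing shows a hydrogen atom transfer to the phthalimide N-oxyl radical. In the substrate, C7 bears H7, an aryloxy oxygen, a methylene chain and the naphthyl carbon C4. The aryl ring on that oxygen carries a methyl group, and the chain ends in a four-membered ring that holds one nitrogen. The phthalimide oxyl carries its radical oxygen O5 on N9, and two carbonyl groups flank that nitrogen. Between the two sides of the drawing, C7-H7 breaks and H7-O5 forms. In the products, the former H7 sits on O5 and C7 is a radical centre.

The forecaster was given the structures, the bonds that change, the method and the questions, but no number. The forecaster judged C7 an unusually activated site. The naphthyl ring should spread the developing spin over two fused rings, and the lone pair of the aryloxy oxygen should stabilise the radical further. The C7-H7 bond should be considerably weaker than in toluene, and the oxygen-hydrogen bond formed in the imide should be fairly strong for this class of radical. The forecaster reasoned that the two carbonyl groups make the oxyl oxygen electrophilic. A polar transition state with some charge transfer toward the oxyl should lower the barrier further. The three groups around C7 should work against that. Reaching the transition state should cost some of the contacts that bind the two partners, and counting from that bound arrangement should make the barrier look larger. Aligning the ring with the breaking bond should also cost something. For a transfer between carbon and oxygen the forecaster expected a nearly symmetric transition state. It reasoned that oxygen-hydrogen bonds are intrinsically shorter, and it expected near-equal values for C7-H7 and H7-O5.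

Behind both energies and geometries stands the neural network potential OrbMol v2. The potential aims to copy ωB97M-V with def2-TZVPD. Electronic energies were corrected by a small network taught on similar steps at the potential's target DFT level. The scale is gas-phase electronic energy, from the complex of the two partners. For the transfer of H7 the calculation finds a 19.5 kcal/mol barrier. The blind guess of 9.0 kcal/mol for the barrier lies 10.5 kcal/mol under the calculated value. The step as a whole has a reaction energy that comes to -3.2 kcal/mol between the two end minima, with the products together as one complex. The start is one located arrangement of the partners, in one conformer, which need not be the lowest.

Next to the carbon that gives up its hydrogen, the optimised structures show C7-C4 at 1.51 Å at the reactant end, C7-C4 measuring 1.49 Å in the transition structure and C7-C4 measuring 1.41 Å in the path's last minimum. On the oxyl side, the same three structures have N9-O5 of length 1.25 Å at the reactant end of the path, N9-O5 measuring 1.32 Å at the saddle and N9-O5 measuring 1.36 Å at the path's product end.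

The bond that breaks comes next, with C7-H7 of length 1.10 Å in the path's first minimum and C7-H7 measuring 1.30 Å in the transition state. The forecast of 1.27 Å for C7-H7 is 0.03 Å shorter than the calculated value. The bond that forms appears with H7-O5 measuring 0.97 Å at the path's end and H7-O5 measuring 1.25 Å at the saddle point. The guess of 1.25 Å for H7-O5 is exactly the calculated value. Zero-point energy is missing from the electronic energies, while a hydrogen moves in this step.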